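To be made in `CC1(O)[CH2:3][CH:9]1[OH:2].C[CH:4]=[CH2:5]>>CC(O)([CH2:3][CH:4](C)[CH3:5])[CH:9]=[O:2]` are C5-H2 and C4-C3; to be broken are O2-H2 and C3-C9. What is called its class here: steps of two public data sets, computed anew, whose bonds form, break and change in order between the same elements and in the same pattern as this one's. The first reactant, `CC1(O)[CH2:3][CH:9]1[OH:2]`, is a cyclopropane that carries two hydroxyl groups on neighbouring ring carbons. Its three ring carbons are the methylene carbon C3, the methine carbon C9 and an unlabelled quaternary carbon. That unlabelled carbon bears a methyl group and a hydroxyl group of its own, and it stands outside the list of reacting atoms. C9 bears one hydrogen and the hydroxyl oxygen O2, and O2 bears H2. C3 bears two hydrogens and is bonded to C9 and to the quaternary carbon. The second reactant, `[CH2:5]=[CH:4]C`, is propene: C4 bears a methyl group and one hydrogen, and C5 is the methylene end of the double bond from C4. In the step, C3-C9 is lost and the three-membered ring opens. C3 and C4 are joined by the new bond C4-C3. O2-H2 breaks, and H2 ends on C5 in the new bond C5-H2. C9-O2 rises to a double bond, and C4-C5 drops to a single bond. At the saddle point the reacting atoms form a ring of six atoms: C3, C4, C5, H2, O2 and C9. The product, `C[CH:4]([CH3:5])[CH2:3]C(C)(O)[CH:9]=[O:2]`, is an open chain: C9 is now an aldehyde carbon on the quaternary carbon, which keeps its methyl and hydroxyl groups; C3 is a methylene link between that carbon and C4; C4 bears one hydrogen and two methyl groups, one of them C5 with the former H2 on it. On geometries from B3LYP-D3(BJ)/def2-SVP throughout: electronic energies in the gas phase, with barriers from the separated molecules. This step's barrier reads 40.6 kcal/mol at B3LYP/def2-SVP and 34.4 kcal/mol at B3LYP-D3(BJ)/def2-SVP, a move by -6.2 kcal/mol. Over 68 steps of the class, computed alike, that change has a median of -6.6 kcal/mol; its middle eight tenths run from -8.1 kcal/mol to -5.6 kcal/mol: this step lies inside that span. What to allow for on a next step of this class computed alike: 1.5 kcal/mol around the barrier at B3LYP/def2-SVP with the class's median added, as in eight of ten or more of these steps. On this step itself 40.6 kcal/mol with the median added gives 34.0 kcal/mol, 0.4 kcal/mol from the 34.4 kcal/mol at B3LYP-D3(BJ)/def2-SVP: within that allowance; taken as it is, the barrier at B3LYP/def2-SVP misses that at B3LYP-D3(BJ)/def2-SVP by 6.2 kcal/mol; this step is itself among the 68 steps counted.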